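I start with what is drawn. The diene is `Cl[C:7]([CH:8]=[CH2:6])=[CH2:4]`. Chlorine sits on C7, an inner carbon, and the two ends, C4 and C6, are plain methylene groups. The other partner is `CC/[CH:3]=[CH:5]/C=O`. C5 bears the aldehyde group and C3 bears the ethyl group. C6-C5 forms and C4-C3 forms. That closes a six-membered carbon ring, `CC[C@H]1CC(Cl)=CC[C@@H]1C=O`, with the ethyl and aldehyde groups on neighbouring ring carbons.

Before any number, the forecast. The forecaster reasoned that the aldehyde group makes its alkene the more reactive. It thought the chlorine would help a little. The ethyl group was expected to get in the way of the new bond at C3 and push the barrier up slightly. For the reaction energy the forecaster reasoned that pi bonds are traded for sigma bonds, so that much energy should be released.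

Now I need a convention: the level is ωB97M-V/def2-TZVP//B3LYP-D3(BJ)/def2-SVP in the gas phase and the energies are given in electronic energy, unless something else is named; a barrier is counted from the separated molecules. The saddle point, exo and with the aldehyde group s-cis to the reacting C3-C5 double bond, has a ring of six reacting atoms, and the calculation finds for it a barrier of 18.4 kcal/mol in electronic energy above the separated molecules at ωB97M-V/def2-TZVP//B3LYP-D3(BJ)/def2-SVP in the gas phase. The blind forecast of 20.5 kcal/mol for the barrier in electronic energy above the separated molecules at ωB97M-V/def2-TZVP//B3LYP-D3(BJ)/def2-SVP in the gas phase lies 2.1 kcal/mol over the calculated value. On the energy of the whole step, the blind forecast of -35.0 kcal/mol for the reaction energy in electronic energy between the separate, relaxed molecules of the two sides at ωB97M-V/def2-TZVP//B3LYP-D3(BJ)/def2-SVP in the gas phase lies 8.6 kcal/mol over the calculated value.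

Next I change the kind of energy, one rung at a time. With zero-point energy I get a barrier of 20.2 kcal/mol in electronic energy with zero-point energy above the separated molecules at ωB97M-V/def2-TZVP//B3LYP-D3(BJ)/def2-SVP in the gas phase. The enthalpy rung is a barrier of 19.5 kcal/mol in enthalpy above the separated molecules at ωB97M-V/def2-TZVP//B3LYP-D3(BJ)/def2-SVP in the gas phase. Then comes a barrier of 33.4 kcal/mol in free energy (harmonic, 1 atm) above the separated molecules at ωB97M-V/def2-TZVP//B3LYP-D3(BJ)/def2-SVP in the gas phase. What does the treatment after Grimme do? It places each vibration's entropy between that of a harmonic oscillator and that of a free rotor, the closer to the rotor the softer the vibration, and it leaves every other thermal term harmonic. With it the same saddle point carries a barrier of 34.0 kcal/mol in free energy (low modes after Grimme, 1 atm) above the separated molecules at ωB97M-V/def2-TZVP//B3LYP-D3(BJ)/def2-SVP in the gas phase. I switch the standard state and arrive at a barrier of 32.1 kcal/mol in free energy (low modes after Grimme, 1 M) above the separated molecules at ωB97M-V/def2-TZVP//B3LYP-D3(BJ)/def2-SVP in the gas phase.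

Last question: from where do I count? The two partners can form a complex, and that is a second starting point. From it the computed climb is a barrier of 19.1 kcal/mol in electronic energy above the complex of the two partners at ωB97M-V/def2-TZVP//B3LYP-D3(BJ)/def2-SVP in the gas phase.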